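`CC(C)/[CH:2]=[S+:3]/[O-:8].C[C:5](C)=[CH:9]C=O`

The partner `CC(C)/[CH:2]=[S+:3]/[O-:8]` is common to both reactions: C2 carries an isopropyl group and a hydrogen, S3 sits between C2 and O8 with a formal positive charge, and O8 carries the formal negative charge. The alkene partner has two methyl groups on C5 in both reactions. One group differs. In `C[C:5](C)=[CH:9]C=O` the carbon C9 bears a formyl group, and in `C[C:5](C)=[CH:9]CC#N` the same carbon bears a cyanomethyl group. C2-C5 forms and O8-C9 forms. The change sits on an atom that gains a bond. The product ring holds five atoms: C2, S3, O8, C9 and C5.

What should that group do to the barrier? The forecaster reasoned that a formyl group joined directly to the double bond would lower the empty orbital of the alkene. It expected a stronger interaction with the filled orbital concentrated on C2. The forecaster argued that the cyano group would be insulated by its methylene unit and would leave a simple alkene with poor orbital matching. It concluded that the formyl member would have the lower barrier, and that the gap would be clear.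

Unless something else is named, an energy here is an electronic energy at ωB97M-V/def2-TZVP on geometries from B3LYP-D3(BJ)/def2-SVP in the gas phase, and a barrier is counted from the separated molecules. The blind forecast that the formyl member would have the lower barrier does not hold: the barrier in electronic energy above the separated molecules at ωB97M-V/def2-TZVP//B3LYP-D3(BJ)/def2-SVP in the gas phase for the formyl member, 22.5 kcal/mol, is higher than that for the cyanomethyl member, 20.2 kcal/mol. The size of the gap comes next: the blind forecast of 4.0 kcal/mol for the gap by which the formyl member would lie below the other, both barriers taken in electronic energy above the separated molecules at ωB97M-V/def2-TZVP//B3LYP-D3(BJ)/def2-SVP in the gas phase, came out 6.3 kcal/mol too large. Set member against member, the barrier in electronic energy above the separated molecules at ωB97M-V/def2-TZVP//B3LYP-D3(BJ)/def2-SVP in the gas phase of the cyanomethyl member lies 2.3 kcal/mol below that of the formyl member.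

What has happened at the bond that touches the changed carbon? The group stands on C9, and O8-C9 is the bond to ask about. In the optimised structures, O8-C9 at the transition state of the cyanomethyl member, 2.09 Å, is shorter than that bond at the transition state of the formyl member, 2.19 Å. Bond orders are Wiberg bond orders in the IAO basis, at B3LYP-D3(BJ)/def2-SVP. By that measure, the share of its change in bond order that O8-C9 has made at the transition state of the formyl member, 34%, and that at the transition state of the cyanomethyl member, 36%, are about the same.

How does the other new bond stand, the one from C2 to C5, the neighbour of C9? C2-C5 at the transition state of the formyl member, 2.06 Å, is shorter than that bond at the transition state of the cyanomethyl member, 2.23 Å. On the same measure, the share of its change in bond order that C2-C5 has made at the transition state of the formyl member, 52%, is larger than that at the transition state of the cyanomethyl member, 40%. Inside the formyl member, C2-C5 is further along than O8-C9 at the transition state of the formyl member.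

Where does each transition state lie along the path? The transition state of the formyl member is central, and the transition state of the cyanomethyl member is early.

Where does the step end, once the ring has closed? The reaction energy in electronic energy between the separate, relaxed molecules of the two sides at ωB97M-V/def2-TZVP//B3LYP-D3(BJ)/def2-SVP in the gas phase for the cyanomethyl member, -33.6 kcal/mol, is lower than that for the formyl member, -29.3 kcal/mol. The geometry calculations carry barriers of their own: the barrier in electronic energy above the separated molecules at B3LYP-D3(BJ)/def2-SVP in the gas phase for the cyanomethyl member, 7.9 kcal/mol, is lower than that for the formyl member, 10.7 kcal/mol.

How does the barrier in this pair go with the C2-C5 distance at the transition state?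

In this pair the lower barrier in electronic energy above the separated molecules at ωB97M-V/def2-TZVP//B3LYP-D3(BJ)/def2-SVP in the gas phase goes with the longer C2-C5 distance at the transition state.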